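I look at the drawing: `N#CC[N:3]=[N+:9]=[N-:1].C[C:4]#[C:7]c1ccc(Br)cc1>>C[c:4]1[n:3](CC#N)[n:9][n:1][c:7]1-c1ccc(Br)cc1`. The forecaster thought of the three nitrogens as one component and the triple bond as the other. As drawn, from left to right, this step is a 1,3-dipolar cycloaddition of an azide to an alkyne. Partner A is `N#CC[N:3]=[N+:9]=[N-:1]`, which bears N1, N3 and N9, and partner B is `C[C:4]#[C:7]c1ccc(Br)cc1`, which bears C4 and C7.

I read the structures before anything else. N3 carries the cyanomethyl group. N9 sits in the middle of the azide and N1 at its end. C4 carries a methyl group. C7 carries the bromophenyl ring. N3-C4 and N1-C7 are the new bonds. Each carbon of the triple bond gets one nitrogen. N9 gains no new partner. The bromine stays on its ring and the cyano group stays on its methylene. The product has a five-membered ring.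

Now I follow the forecast step by step. The forecaster reasoned that the cyano group would pull density from the azide. It mistook N1 for the more nucleophilic end and N3 for the more electrophilic end, though in an azide the substituted nitrogen is the more nucleophilic and the terminal one the more electrophilic. The aryl ring should stabilize developing charge at C7. The methyl on C4 should donate only mildly. The forecaster concluded that N1-C7 would be the shorter forming bond and N3-C4 the longer one.

The barrier came next. The forecaster argued that both partners would have to bend before bonding paid anything back. An internal alkyne with an aryl group should cost considerable distortion. The cyano group and the aryl ring should help only a little. The forecaster judged that the distortion penalty would dominate the barrier. The forecaster pictured a transition state in the middle of the path.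

That closes the forecast. I turn to the calculation and take one question at a time.

Energy comes next. Energies are given in electronic energy at ωB97M-V/def2-TZVP//B3LYP-D3(BJ)/def2-SVP in the gas phase and a barrier is counted from the complex of the two partners, unless something else is named. What shape does the path have? The path runs in one stage. How high is the saddle point? One set of structures, the saddle point and the minima on both sides as optimised at B3LYP-D3(BJ)/def2-SVP, gives a barrier in electronic energy above the complex of the two partners in the gas phase of 22.1 kcal/mol at B3LYP-D3(BJ)/def2-SVP, 23.6 kcal/mol at B3LYP-D3(BJ)/def2-TZVP, 28.0 kcal/mol at M06-2X/def2-TZVP, 25.6 kcal/mol at ωB97X-D/def2-SVP and 25.5 kcal/mol at ωB97M-V/def2-TZVP. The blind forecast of 27.5 kcal/mol for the barrier in electronic energy above the complex of the two partners at ωB97M-V/def2-TZVP//B3LYP-D3(BJ)/def2-SVP in the gas phase was 2.0 kcal/mol too high, which counts as a hit.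

I check the medium now. Going from the gas phase to the SMD (solvation model based on density) continuum model of acetonitrile at B3LYP-D3(BJ)/def2-SVP, in electronic energy, moves the barrier, counted from the complex of the two partners, by 0.2 kcal/mol: the two values count as about the same. Going from the gas phase to the SMD (solvation model based on density) continuum model of toluene at B3LYP-D3(BJ)/def2-SVP, in electronic energy, moves the barrier, counted from the complex of the two partners, by 0.2 kcal/mol: the two values count as about the same. I leave the barrier there and look to the far end of the path. The step comes with a -67.9 kcal/mol reaction energy at ωB97M-V/def2-TZVP//B3LYP-D3(BJ)/def2-SVP in the gas phase, in electronic energy, between the minima at the two ends of the path.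

Geometry is my next question. I begin at the methyl-bearing carbon. The optimised saddle point has an N3-C4 distance of 2.23 Å at the transition state. The forecast of 2.32 Å for N3-C4 was 0.09 Å too long, which counts as a hit. I move over to the aryl-bearing carbon. The same structure shows an N1-C7 distance of 2.21 Å. The forecast of 2.20 Å for N1-C7 was 0.01 Å too short, which counts as a hit. I compare the pair directly. N3-C4 at the transition state, 2.23 Å, and N1-C7, 2.21 Å, are about the same. I want a yardstick for those distances. The finished ring has an N3-C4 distance of 1.37 Å at the product end of the path and an N1-C7 distance of 1.37 Å.

Now the electrons. The charges are IAO charges and the bond orders are of Wiberg's kind, in the IAO basis, at B3LYP-D3(BJ)/def2-SVP. Which orbital pair is closer in energy? The gap from the HOMO of partner B to the LUMO of partner A at B3LYP-D3(BJ)/def2-SVP, 4.7 eV, is smaller than the gap from the HOMO of partner A to the LUMO of partner B at B3LYP-D3(BJ)/def2-SVP, 6.7 eV. Which way has charge moved? Partner B has given up 0.04 e of charge at the transition state, and partner A has taken up 0.04 e of charge at the transition state.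

The old bonds are next. The saddle point carries an N9-N1 bond order of 2.15 at the transition state and a C4-C7 bond order of 2.42. Then the new bonds. The same structure carries an N3-C4 bond order of 0.25 and an N1-C7 bond order of 0.28. How far have they come? N3-C4 has covered 20% of the way to its product bond order, and N1-C7 has covered 22% of the way to its product bond order. N1-C7 and N3-C4 are about equally far along at the transition state. I also note a synchronicity of 0.97 at the transition state. On average the two forming bonds stand at 21% of their change in bond order at the transition state. The blind forecast that the transition state would be central does not hold: the saddle point is early.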